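`CO[B:3](OC)[CH2:5][C:4]#[C:9]C.FC(F)[CH:1]=[O:7]`

Six atoms make up the ring in which the bonds change: B3, C5, C4, C9, C1 and O7, with O7 closing back onto B3. As drawn, the reaction is `CO[B:3](OC)[CH2:5][C:4]#[C:9]C.FC(F)[CH:1]=[O:7]>>CO[B:3](OC)[O:7][C@H:1](C(F)F)[C:9](C)=[C:4]=[CH2:5]`. As drawn, from left to right, this step is a propargylboration of an aldehyde, in which the far end of the triple bond takes the carbonyl carbon over a ring of six. In `C[C:9]#[C:4][CH2:5][B:3](OC)OC`, B3 carries two methoxy groups and the methylene carbon C5, and C5 is joined to C4, one end of a triple bond whose other end, C9, carries a methyl group. In `[O:7]=[CH:1]C(F)F`, the carbonyl carbon C1 carries a difluoromethyl group and a double bond to O7. The product `[CH2:5]=[C:4]=[C:9](C)[C@H:1]([O:7][B:3](OC)OC)C(F)F` shows what must change. C9-C1 and B3-O7 are the new bonds, and C5-B3 is lost. Of the remaining ring bonds, O7-C1 drops to a single bond, C4-C5 rises to a double bond, and C9-C4 drops from a triple to a double bond. B3 thus exchanges C5 for O7, and C1 takes on C9 as a new neighbour. What the drawing leaves open is how the path carries these changes.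

For the bonds, the bond orders are of Wiberg's kind, in the IAO basis. For the energies, here the level is B3LYP-D3(BJ)/def2-SVP in the gas phase, energies are told in electronic energy and a barrier is measured from the complex of the two partners, save where something else is named. Where on the path does the transition state lie? The transition state is reached at 43% of the stretch of the path in which the bonds change. At that point, C9-C1 is the carbon-carbon bond to look at, and B3 is the atom shared by B3-O7 and C5-B3. 43% into the stretch of the path in which the bonds change, the electronic energy at B3LYP-D3(BJ)/def2-SVP in the gas phase stands at 10.0 kcal/mol above the complex of the two partners; C9-C1 is 2.33 Å long (bond order 0.23), B3-O7 is 1.64 Å long (0.59), C5-B3 is 1.71 Å long (0.72). In the calculation, the step has a barrier of 10.0 kcal/mol at B3LYP-D3(BJ)/def2-SVP in the gas phase, in electronic energy, above the complex of the two partners. Beside it stands a barrier of 13.1 kcal/mol at ωB97M-V/def2-TZVP//B3LYP-D3(BJ)/def2-SVP in the gas phase, in electronic energy, above the complex of the two partners. The path runs in two stages through a single transition state, with no minimum between them.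

Which of the two new bonds, C9-C1 or B3-O7, has come further at the transition state? B3-O7 is further along than C9-C1 at the transition state. And how does B3-O7 stand against C5-B3, the bond being lost at boron? B3-O7 is further along than C5-B3 at the transition state. Judged by how far the bond changes have come at the transition state, 33% on average (under 40% early, over 60% late), the transition state is early; the per cent of the stretch says where it lies on the way, which is another measure. Do the two bonds at B3 change together or one after the other? Along the path B3-O7 changes before C5-B3. For these two bonds, B3-O7 has made half of its change by 40% of the stretch of the path in which the bonds change, and C5-B3 has made half of its change by 63% of that stretch.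

Beyond the saddle point, the bonds to look at are C9-C1, the new link between the two reactants, and C5-B3, the link that B3 gives up. 75% into the stretch of the path in which the bonds change, the electronic energy at B3LYP-D3(BJ)/def2-SVP in the gas phase stands at 5.3 kcal/mol below the complex of the two partners; C9-C1 is 1.77 Å long (bond order 0.75), B3-O7 is 1.44 Å long (0.92), C5-B3 is 2.03 Å long (0.30). The path goes on beyond the point at 75% of that stretch: the energy there is still 34.6 kcal/mol above the minimum at the product end of the path. For the whole step the calculation finds a reaction energy of -39.9 kcal/mol at B3LYP-D3(BJ)/def2-SVP in the gas phase, in electronic energy, between the minima at the two ends of the path.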